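`C[Si](C)(C)c1cccc[c:4]1[O:2][C:5](C)=[S:1]>>C[Si](C)(C)c1cccc[c:4]1[S:1][C:5](C)=[O:2]` and `C[C:5](=[S:1])[O:2][c:4]1ccccc1Oc1ccccc1>>C[C:5]([S:1][c:4]1ccccc1Oc1ccccc1)=[O:2]`.

Taken from left to right as drawn, each of the two reactions is a 1,3 shift of an aryl group from oxygen to sulfur in O-aryl thiono compounds.

One change between the two structures: the trimethylsilyl member carries a trimethylsilyl group where the phenoxy member carries a phenoxy group. Everything in the next few lines is for both members, unless I name one.

Left-hand side: ring carbon C4 carries O2, O2 is singly bonded to C5, and C5 bears a methyl group and is doubly bonded to S1. Right-hand side: C4 carries S1, S1 is singly bonded to C5, and C5 is doubly bonded to O2.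

Bond bookkeeping, for my own use: C4-S1 forms, a bond the left-hand side doesn't have. C4-O2 breaks. O2-C5 rises to a double bond, and C5-S1 drops to a single bond.

Now the changed group. It stands on the ring carbon next to C4, on both sides of each reaction. In the trimethylsilyl member, that ring carbon is bonded to silicon, and the silicon bears three methyl groups. In the phenoxy member, that ring carbon is bonded to an unlabelled oxygen, a separate atom from O2, and this oxygen bears a second benzene ring. Counting from the group's ring carbon: O2 is two bonds away on the left-hand side, and S1 is two bonds away on the right-hand side.

Gas phase and electronic energy are common to the four reaction energies; structures are not part of the comparison: reactants and products are those optimised at B3LYP-D3(BJ)/def2-SVP for both levels; a reaction energy is, for both members, the difference between the reactant and the product, each at its lowest located minimum, left-hand side subtracted from right-hand side; which member has the lower, that is the more negative, reaction energy is said only for differences above 1.0 kcal/mol.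

At B3LYP-D3(BJ)/def2-SVP the trimethylsilyl member shows a reaction energy of -9.3 kcal/mol, the phenoxy member one of -11.9 kcal/mol: the phenoxy member is lower in reaction energy by 2.6 kcal/mol.

The reaction energies at B3LYP-D3(BJ)/def2-TZVP are -11.6 kcal/mol (the trimethylsilyl member) and -14.4 kcal/mol (the phenoxy member); the phenoxy member's reaction energy is the lower of the two, by 2.8 kcal/mol.

The difference, the phenoxy member's reaction energy less the trimethylsilyl member's, is what a formal exchange would cost or give: the phenoxy member's reaction forwards together with the trimethylsilyl member's backwards.

The trimethylsilyl member's reaction energy shifts by -2.3 kcal/mol between B3LYP-D3(BJ)/def2-SVP and B3LYP-D3(BJ)/def2-TZVP; the phenoxy member's shifts by -2.5 kcal/mol; the difference between the two changes by 0.2 kcal/mol, from -2.6 kcal/mol to -2.8 kcal/mol.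

For 160 counted pairs from 145 reactions of the class, one reaction energy shifts by 2.4 kcal/mol and a pair's difference by 0.1 kcal/mol (median sizes); in eight pairs out of ten the difference changes by 0.4 kcal/mol at most; a lower member can be named at B3LYP-D3(BJ)/def2-SVP in 60 pairs: at B3LYP-D3(BJ)/def2-TZVP the same member is lower in 51, the other in none, and the call is too close in 9; the pairs counted for the class include this pair.

Given a further pair from this class, take the difference as it stands at B3LYP-D3(BJ)/def2-SVP and use that value at B3LYP-D3(BJ)/def2-TZVP: eight pairs out of ten stay within 0.4 kcal/mol; the ranking is kept in 51 of 60 ranked pairs; one reaction energy alone shifts by 2.4 kcal/mol in the median, at least double the 0.1 kcal/mol of a difference; agreement between the two settings is counted; the accuracy of either level is a separate matter.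

In this pair the difference changes by 0.2 kcal/mol, within the rule's 0.4 kcal/mol; and the phenoxy member keeps the lower reaction energy from B3LYP-D3(BJ)/def2-SVP to B3LYP-D3(BJ)/def2-TZVP.

How often such an estimate holds was counted on some computed cases of the class; for further cases it may hold less often.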